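Both paths start from the same two molecules, the azide `N#Cc1cccc(N=[N+]=[N-])c1` and the alkyne `C#Cc1ccoc1`. With the reacting atoms labelled they read `N#Cc1cccc([N:3]=[N+:6]=[N-:5])c1` and `c1cc([C:7]#[CH:9])co1`. The azide carries a chain of three nitrogens on a benzene ring that also bears a cyano group: N3 is bonded to the ring, N6 stands in the middle of the chain, and N5 is the terminal nitrogen. In the alkyne, C7 carries the furan ring and C9 carries the hydrogen. Each path joins the two ends of the nitrogen chain to the two alkyne carbons, and two bonds form in each. Each product holds a ring of five atoms, three nitrogens and two carbons. Neither the cyano group nor the furan ring takes part as drawn. The fork lies in one choice alone: which alkyne carbon meets which end of the chain.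

The substituted carbon at terminal nitrogen path is drawn as `N#Cc1cccc([N:3]=[N+:6]=[N-:5])c1.c1cc([C:7]#[CH:9])co1>>N#Cc1cccc(-[n:3]2[n:6][n:5][c:7](-c3ccoc3)[cH:9]2)c1`. Here N3-C9 and N5-C7 form, giving `N#Cc1cccc(-[n:3]2[cH:9][c:7](-c3ccoc3)[n:5][n:6]2)c1`. C9 stands between the nitrogen that bears the benzene ring and the carbon that bears the furan ring. The substituted carbon at substituted nitrogen path is drawn as `N#Cc1cccc([N:3]=[N+:6]=[N-:5])c1.c1cc([C:7]#[CH:9])co1>>N#Cc1cccc(-[n:3]2[n:6][n:5][cH:9][c:7]2-c2ccoc2)c1`. Here N3-C7 and N5-C9 form, giving `N#Cc1cccc(-[n:3]2[n:6][n:5][cH:9][c:7]2-c2ccoc2)c1`. The two rings now stand on neighbouring atoms of the new ring, and C9 is bonded to N5.

The drawings leave several questions open. How high is the barrier on each path? Do the two products differ in energy? At each transition state, how evenly have the two new bonds formed, and how is charge spread over the atoms being joined?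

For the energies, what follows is electronic energy at ωB97M-V/def2-TZVP on geometries from B3LYP-D3(BJ)/def2-SVP in the gas phase, with each barrier counted from the separated molecules, wherever nothing else is named. Start with the two products: the reaction energy in electronic energy between the separate, relaxed molecules of the two sides at ωB97M-V/def2-TZVP//B3LYP-D3(BJ)/def2-SVP in the gas phase on the substituted carbon at terminal nitrogen path, -71.4 kcal/mol, and that on the substituted carbon at substituted nitrogen path, -70.8 kcal/mol, are about the same. Now the transition states. Going from the substituted carbon at terminal nitrogen path to the substituted carbon at substituted nitrogen path lowers the barrier in electronic energy above the separated molecules at ωB97M-V/def2-TZVP//B3LYP-D3(BJ)/def2-SVP in the gas phase by 1.8 kcal/mol, from 19.9 kcal/mol to 18.1 kcal/mol. The substituted carbon at substituted nitrogen path is favoured over the substituted carbon at terminal nitrogen path, of the paths computed.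

What sets the two transition states apart? Along the reaction coordinate, the transition state is early in both paths. For the structure of these saddle points, by bond order is meant the Wiberg bond order in the IAO basis, by charge the IAO charge, at B3LYP-D3(BJ)/def2-SVP. The two paths are about the same in the mean share of their change in bond order that the two forming bonds have made and the charge on N5, all at the transition state.

The next question concerns the balance between the two new bonds. On the substituted carbon at terminal nitrogen path, N5-C7 and N3-C9 are about equally far along at the transition state of the substituted carbon at terminal nitrogen path. Set side by side, the synchronicity at the transition state of the substituted carbon at terminal nitrogen path, 0.98, is larger than that at the transition state of the substituted carbon at substituted nitrogen path, 0.77.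

Then comes the charge on the atoms being joined. At the nitrogen that bears the benzene ring, the charge on N3 at the transition state of the substituted carbon at terminal nitrogen path, -0.17 e, is more positive than that at the transition state of the substituted carbon at substituted nitrogen path, -0.20 e. The alkyne carbons of the one saddle point carry a charge of -0.03 e on C7 at the transition state of the substituted carbon at terminal nitrogen path and a charge of -0.19 e on C9. Those of the other carry a charge of 0.00 e on C7 at the transition state of the substituted carbon at substituted nitrogen path and a charge of -0.20 e on C9.

Last comes a second pair of barriers: the barrier in electronic energy above the separated molecules at B3LYP-D3(BJ)/def2-SVP in the gas phase on the substituted carbon at substituted nitrogen path, 11.5 kcal/mol, is lower than that on the substituted carbon at terminal nitrogen path, 14.0 kcal/mol.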